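Begin with what the drawings settle and nothing beyond them. In `[CH2:8]=[CH:4]/[CH:1]=[CH:6]/C` a methyl group sits on C6, one end of the diene; in `[CH2:8]=[CH:4]/[CH:1]=[CH:6]/Br` a bromine atom sits on that same carbon. The other end, C8, carries hydrogens alone. The partner in both reactions is `N#C/[CH:9]=[CH:5]/Cl`, with a cyano group on C9 and a chlorine on C5. Two bonds form, C8-C5 and C6-C9. The varied group stands directly on an atom that gains a bond. Both members pass through an exo transition state, its reacting atoms forming a ring of six.

What should that one change do to the barrier? The forecaster reasoned that the methyl group would donate weakly and tighten the orbital match with the partner. It thought that bromine would pull density out of the diene and leave it somewhat deactivated. It also expected the size of bromine to cost something near the cyano group and the chlorine. The forecaster concluded that the methyl member would have the lower barrier, and it guessed how wide the gap between the two would be.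

The level is ωB97M-V/def2-TZVP//B3LYP-D3(BJ)/def2-SVP in the gas phase and the energies are given in electronic energy, unless something else is named; a barrier is counted from the separated molecules. On the direction of the effect, the blind forecast that the methyl member would have the lower barrier holds: the barrier in electronic energy above the separated molecules at ωB97M-V/def2-TZVP//B3LYP-D3(BJ)/def2-SVP in the gas phase for the methyl member, 18.7 kcal/mol, is lower than that for the bromo member, 20.1 kcal/mol. The blind forecast of 2.0 kcal/mol for the gap by which the methyl member would lie below the other, both barriers taken in electronic energy above the separated molecules at ωB97M-V/def2-TZVP//B3LYP-D3(BJ)/def2-SVP in the gas phase, came out 0.6 kcal/mol too large, which counts as a hit. What is the gap itself? In the calculation, the barrier in electronic energy above the separated molecules at ωB97M-V/def2-TZVP//B3LYP-D3(BJ)/def2-SVP in the gas phase of the bromo member lies 1.4 kcal/mol above that of the methyl member.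

What do the two transition states look like? The place to start is the changed carbon, C6, and its forming bond to C9. How long is that bond in each member? The optimised structures show a C6-C9 distance of 2.45 Å at the transition state of the methyl member and a C6-C9 distance of 2.42 Å at the transition state of the bromo member. Before going further, the terms need fixing: bond orders are Wiberg bond orders in the IAO basis and charges are IAO charges, at B3LYP-D3(BJ)/def2-SVP. Where on the path do these structures stand? The transition state is early in both members. What about the other new bond and the atoms around the ring being made? The two members are about the same in the C8-C5 distance, the charge on C8, the charge on C5 and the charge on C9, all at the transition state. How do the two new bonds compare within one member? C8-C5 at the transition state of the methyl member, 2.10 Å, is shorter than C6-C9, 2.45 Å, and C6-C9 at the transition state of the bromo member, 2.42 Å, is longer than C8-C5, 2.10 Å.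

What charge does the changed carbon carry? The charge on C6 at the transition state of the methyl member, -0.07 e, is more positive than that at the transition state of the bromo member, -0.18 e.

Where does each step end? Each product is a six-membered ring that keeps the varied group on C6. The reaction energy in electronic energy between the separate, relaxed molecules of the two sides at ωB97M-V/def2-TZVP//B3LYP-D3(BJ)/def2-SVP in the gas phase for the methyl member, -48.0 kcal/mol, and that for the bromo member, -47.5 kcal/mol, are about the same.

Does the barrier gap hang on the method? The barrier in electronic energy above the separated molecules at B3LYP-D3(BJ)/def2-SVP in the gas phase for the methyl member, 12.6 kcal/mol, is lower than that for the bromo member, 13.7 kcal/mol.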